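In `CC1=[C:10](C(F)(F)F)[C@H:7]2[N:2]=[N:9][C@:6]1(C)[N:1]=[N:4]2>>Cc1[c:6](C)[n:9][n:2][cH:7][c:10]1C(F)(F)F.[N:4]#[N:1]`, the bridgehead C6 carries a methyl group and the bridgehead C7 a hydrogen. C7 has C10 as its neighbour, and C10 bears the trifluoromethyl group. The carbon doubly bonded to C10 bears a methyl group and is joined to C6.

The step drawn here, read from left to right, is a retro-Diels-Alder loss of dinitrogen from the bicyclic adduct of an azine and an alkyne.

What does the reactant look like? C6 and C7 are linked by three bridges of two atoms each: N1 and N4, N2 and N9, and the carbon-carbon double bond at C10. Each nitrogen bridge is drawn with a double bond between its two atoms, and every ring of the bicycle has six atoms.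

Which bonds break? C6-N1 breaks and N4-C7 breaks, and both belong to one nitrogen bridge. That bridge departs in one piece as `[N:4]#[N:1]`, and N1-N4 rises to a triple bond.

What is new in the other product? The six atoms C6, N9, N2, C7, C10 and the methyl-bearing carbon next to C6 already form a ring in the reactant, and in `C[c:6]1[n:9][n:2][cH:7][c:10](C(F)(F)F)c1C` that ring is a pyridazine. C6 now has three neighbours, its methyl group and two ring atoms; C7 has three as well, its hydrogen and two ring atoms.

The two barriers are taken from the reactant at its lowest located minimum; one level serves throughout, B3LYP-D3(BJ)/def2-SVP, for geometries and harmonic frequencies too; free energies are for an ideal gas at 1 atm, 298.15 K; in this class one molecule passes through the saddle point. From electronic to Gibbs free energy a barrier adds three changes: zero-point energy, thermal enthalpy, and entropy times minus the temperature. This step's barrier is 1.1 kcal/mol in electronic energy and 0.6 kcal/mol in free energy: a correction of -0.5 kcal/mol. Over 53 counted steps of the class: a median correction of -0.8 kcal/mol, -1.0 kcal/mol to -0.7 kcal/mol for four in five; this step's correction lies over that range. An estimate for a further step of the class: its electronic barrier with 0.8 kcal/mol taken off, give or take 0.2 kcal/mol; at least four counted steps in five bear that out. Applied here the rule yields 0.3 kcal/mol, the calculation 0.6 kcal/mol; that leaves 0.3 kcal/mol, which is outside the margin.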